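The trifluoromethyl member is drawn as `CC[C@H:9]([CH2:1]C(F)(F)F)[N+:2](C)(C)[O-:3]>>CC/[CH:9]=[CH:1]/C(F)(F)F.C[N:2](C)[OH:3]`, and the ethyl member as `CC[CH2:1][C@H:9](CC)[N+:2](C)(C)[O-:3]>>CC/[CH:1]=[CH:9]/CC.C[N:2](C)[OH:3]`. In both, C9 carries an ethyl group and the nitrogen N2, which bears two methyl groups and the oxygen O3 with its formal negative charge. The neighbouring carbon C1 holds H1. As drawn, H1-O3 forms, H1-C1 and C9-N2 break, and C1-C9 rises to a double bond. The one change sits directly on a reacting atom: C1, whose bond to H1 breaks, carries a trifluoromethyl group in the one member and an ethyl group in the other.

What should this change do? The forecaster reasoned that H1 would move to O3 somewhat ahead of the cleavage of C9-N2. That would leave a measure of negative charge on C1. Whatever stabilised that charge should lower the barrier. The forecaster thought that an ethyl group on C1 would do nothing helpful. A trifluoromethyl group on C1 was expected to withdraw electrons strongly by induction, to make H1 markedly more acidic and to stabilise the charge directly. The forecaster concluded that the trifluoromethyl member would have the lower barrier, and it estimated how wide the gap would be.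

What follows is electronic energy at ωB97M-V/def2-TZVP on geometries from B3LYP-D3(BJ)/def2-SVP in the gas phase, with each barrier counted from the reactant at its lowest located minimum, wherever nothing else is named. The blind forecast that the trifluoromethyl member would have the lower barrier holds: the barrier in electronic energy above the reactant at its lowest located minimum at ωB97M-V/def2-TZVP//B3LYP-D3(BJ)/def2-SVP in the gas phase for the ethyl member, 25.8 kcal/mol, is higher than that for the trifluoromethyl member, 20.7 kcal/mol. In the calculation, the barrier in electronic energy above the reactant at its lowest located minimum at ωB97M-V/def2-TZVP//B3LYP-D3(BJ)/def2-SVP in the gas phase of the ethyl member lies 5.1 kcal/mol above that of the trifluoromethyl member. As to the size of that gap, the blind forecast of 3.0 kcal/mol for the gap by which the trifluoromethyl member would lie below the other, both barriers taken in electronic energy above the reactant at its lowest located minimum at ωB97M-V/def2-TZVP//B3LYP-D3(BJ)/def2-SVP in the gas phase, came out 2.1 kcal/mol too small.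

What happens at C1, the atom that carries the change? H1-C1 at the transition state of the trifluoromethyl member, 1.37 Å, is longer than that bond at the transition state of the ethyl member, 1.31 Å. At the oxygen end of the moving hydrogen, H1-O3 at the transition state of the ethyl member, 1.29 Å, is longer than that bond at the transition state of the trifluoromethyl member, 1.23 Å.

How do these two bonds compare in bond order? The bond orders are of Wiberg's kind, in the IAO basis, at B3LYP-D3(BJ)/def2-SVP. The two members are about the same in the share of its change in bond order that H1-O3 has made and the share of its change in bond order that H1-C1 has made, all at the transition state. H1-C1 and H1-O3 are about equally far along at the transition state of the trifluoromethyl member, and at the transition state of the ethyl member, H1-C1 and H1-O3 are about equally far along.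

That leaves the bond to nitrogen, two atoms away from the changed group. C9-N2 at the transition state of the ethyl member, 2.14 Å, is longer than that bond at the transition state of the trifluoromethyl member, 2.02 Å. In bond order, the share of its change in bond order that C9-N2 has made at the transition state of the trifluoromethyl member, 48%, is smaller than that at the transition state of the ethyl member, 59%. Over the whole set of bonds, the transition state is central in both members.

Where does the step end? The reaction energy in electronic energy between the separate, relaxed molecules of the two sides at ωB97M-V/def2-TZVP//B3LYP-D3(BJ)/def2-SVP in the gas phase for the trifluoromethyl member, 6.5 kcal/mol, is higher than that for the ethyl member, 3.7 kcal/mol.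

Does the H1-O3 distance at the transition state go along with the barrier?

In this pair the lower barrier in electronic energy above the reactant at its lowest located minimum at ωB97M-V/def2-TZVP//B3LYP-D3(BJ)/def2-SVP in the gas phase goes with the shorter H1-O3 distance at the transition state.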